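We stand at the reactant end of the path, and we start by reading the whole step off the board: `C[C:6]1(C)[C:9](c2ccc(Br)cc2)=[CH:5][CH2:4][S:8]1(=O)=O>>C[C:6](C)=[C:9](c1ccc(Br)cc1)[CH:5]=[CH2:4].O=[S:8]=O`. The step drawn here, read from left to right, is a cheletropic loss of sulfur dioxide from a 3-sulfolene to a diene. Let us take the left side slowly. The reactant is a five-membered ring with one sulfur and four carbons. S8 carries two oxygens, each doubly bonded, and it is bonded to two ring carbons, C6 and C4. C6 bears two methyl groups. Its neighbour C9 bears the bromophenyl group and is doubly bonded to C5, and C5 is joined to the methylene carbon C4. C5 carries one hydrogen and C4 two.

Now the right side. Two bonds break, C6-S8 and C4-S8, and S8 leaves with its two oxygens as sulfur dioxide, `O=S=O`. The four carbons C6, C9, C5 and C4 end up in the diene `[CH2:4]=[CH:5][C:9](=[C:6](C)C)c1ccc(Br)cc1`. In that diene C6-C9 rises to a double bond, C5-C4 rises to a double bond, and C9-C5 drops to a single bond. The bromophenyl group stays on C9 and the two methyl groups stay on C6, on both sides of the arrow. The open matters are where the saddle point lies on the way and how high it stands.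

Now we want numbers for this path. Energies are given in electronic energy at B3LYP-D3(BJ)/def2-SVP in the gas phase and a barrier is counted from the minimum at the reactant end of the path, unless something else is named. For the bonds, by bond order is meant the Wiberg bond order in the IAO basis, by charge the IAO charge. Let us put a finger on C6-S8 and C4-S8. The point at 3% of the stretch of the path in which the bonds change has an electronic energy at B3LYP-D3(BJ)/def2-SVP in the gas phase of 8.5 kcal/mol above the minimum at the reactant end of the path, with 1.93 Å for C6-S8 (bond order 0.65), 1.89 Å for C4-S8 (0.70). S8 is the atom we keep watching.

Where does the transition state lie? The transition state lies at 47% of the stretch of the path in which the bonds change. How far have the bond changes come there? Judged by how far the bond changes have come at the transition state, 57% on average (under 40% early, over 60% late), the transition state is central; the per cent of the stretch says where it lies on the way, which is another measure. Along the path the bonds change in one stage. How high is the saddle point? In the calculation the climb comes out as a 21.7 kcal/mol barrier above the minimum at the reactant end of the path, in electronic energy at B3LYP-D3(BJ)/def2-SVP in the gas phase. Right beside it stands a 35.3 kcal/mol barrier above the minimum at the reactant end of the path, in electronic energy at ωB97M-V/def2-TZVP//B3LYP-D3(BJ)/def2-SVP in the gas phase.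

We go on along the path with S8 and its two neighbours, C6 and C4. The point at 74% of the stretch of the path in which the bonds change has an electronic energy at B3LYP-D3(BJ)/def2-SVP in the gas phase of 16.7 kcal/mol above the minimum at the reactant end of the path, with 2.55 Å for C6-S8 (bond order 0.15), 2.70 Å for C4-S8 (0.10). At 74% of that stretch the path is not yet at its end: the energy there lies 14.1 kcal/mol above the minimum at the product end of the path. The step carries a reaction energy of 2.6 kcal/mol between the minima at the two ends of the path, in electronic energy at B3LYP-D3(BJ)/def2-SVP in the gas phase. This step's reaction energy is better taken from ωB97M-V/def2-TZVP, which on the same geometries gives +14.6 kcal/mol.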